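`F/[CH:10]=[C:2](c1ccccc1)/[CH:6]=[CH:9]\[CH:1]=[CH:7]/[CH3:8]`

The bond to be made, H8-C10, and the bond to be broken, H8-C8, belong to one hydrogen atom in the reaction `F/[CH:10]=[C:2](c1ccccc1)/[CH:6]=[CH:9]\[CH:1]=[CH:7]/[CH3:8]>>F[CH2:10]/[C:2](c1ccccc1)=[CH:6]\[CH:9]=[CH:1]/[CH:7]=[CH2:8]`. In the reactant, C8 is a methyl carbon at one end of an open chain of seven carbons, and C10, which bears the fluorine, stands at the other end. Double bonds join C10 to C2, C6 to C9 and C1 to C7, and single bonds join C2 to C6, C9 to C1 and C7 to C8, so double and single bonds alternate along the whole chain. A phenyl ring stands on C2, and none of its bonds is among those that change. Counting valences gives the rest of the step. Carbon C10 already has four bonds when its double bond to C2 is counted twice, so to take up H8 it must give one of them up: C2-C10 drops to a single bond. Carbon C2 then needs a replacement, and C6-C2 rises to a double bond. The same exchange runs on along the chain: C9-C6 drops to a single bond, C1-C9 rises to a double bond and C7-C1 drops to a single bond. At the other end, C8-C7 rises to a double bond and supplies the valence that C8 gives up as H8-C8 breaks. The product therefore has a methylene end at C8, and C10 carries two hydrogens and the fluorine. Reactant and product are isomers, and the three double bonds of the chain have each moved along by one position. The step has one saddle point, between the minimum at the reactant end and the minimum at the product end.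

No structure was relaxed in a solvent: each number there rests on single points at the gas-phase geometries and is set against the gas phase; energies are electronic, at B3LYP-D3(BJ)/def2-SVP, the barrier counted from the minimum at the reactant end of the path; 0.5 kcal/mol or less counts as about the same. For the passage of H8 from C8 to C10, the calculation finds a barrier of 20.5 kcal/mol in the gas phase. Acetonitrile lowers the barrier by 0.9 kcal/mol in the conductor-like model and lowers it by 1.2 kcal/mol in SMD. Toluene lowers the barrier by 0.5 kcal/mol in the conductor-like model and lowers it by 0.7 kcal/mol in SMD: the first counts as about the same as in the gas phase. Acetonitrile and toluene leave the barrier about where the other does, 0.4 kcal/mol apart, both in the conductor-like model. By charge is meant the IAO charge. The named atoms are the chain carbons C10, C2, C6, C9, C1, C7 and C8 and the migrating hydrogen H8: at them H8-C10 forms, H8-C8 breaks, C8-C7, C1-C9 and C6-C2 rise to double bonds, and C7-C1, C9-C6 and C2-C10 drop to single bonds. Signs aside, the named atoms bear about as much charge at the transition state as at the reactant end of the path. Take 100 steps computed alike whose named atoms bear about as much charge, signs aside, at the transition state: acetonitrile in the conductor-like model lowers the barrier in 46 of them, leaves it about the same in 36 and raises it in 18; this step is among the 46 with the lower barrier; in SMD acetonitrile lowers this step's barrier. On the same geometries the more reliable ωB97M-V/def2-TZVP gives this step a gas-phase barrier of 28.0 kcal/mol.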